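Let us begin with what you can read straight off the drawing, `C[C@H:9]1[CH:8]=[C:2](C(F)F)[CH2:5][N:3]=[N:6]1`, before anyone mentions an energy. The ring as drawn has six members. Walk round it with me. C9 carries a methyl group and one hydrogen, and it is bonded to N6. C8 is its neighbour on the carbon side, and C8 is joined by a double bond to C2. C2 bears the difluoromethyl group. C5 is an unsubstituted methylene that links C2 to N3, and N3 and N6 share a double bond, which closes the ring back to C9.

Which bonds have to change? C9-N6 breaks, and C5-N3 breaks. C9-C8 rises to a double bond, C2-C5 rises to a double bond, and C8-C2 drops to a single bond. N3-N6 rises to a triple bond. What leaves is `N#N`, and what stays is the diene `C=C(/C=C/C)C(F)F`. The step drawn here, read from left to right, is a retro-Diels-Alder loss of dinitrogen from a 3,6-dihydropyridazine to a diene.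

What would you forecast from these structures alone? The forecaster reasoned that the great stability of departing nitrogen should make the step strongly exothermic. It concluded that the transition state should lie early, on the reactant side of the midpoint. The forecaster pictured the ring atoms reorganising in a single cycle. It expected one transition state and no intermediate, a path of one stage.

The two breaking bonds were not expected to behave alike. The forecaster argued that C9, a secondary carbon with its methyl group, would support developing radical character better than C5. The difluoromethyl group on C2 was thought to offer C5 little help. The forecaster concluded that C9-N6 should lead and that C5-N3 should lag.

And the height of the barrier? The forecaster reasoned that gentle heating should be enough for this ring to lose its nitrogen. It expected the methyl group on C9 to help a little, and it settled on a figure from there.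

Now let us see what the calculation makes of all this. Two conventions come along with the walk. Note that the level is B3LYP-D3(BJ)/def2-SVP in the gas phase and the energies are given in electronic energy, unless something else is named; a barrier is counted from the minimum at the reactant end of the path. Note as well that the charges are IAO charges and the bond orders are of Wiberg's kind, in the IAO basis.

Keep your eye on C9-N6 and C5-N3 as we go along the path, with the energy beside them. At 24% of the stretch of the path in which the bonds change the electronic energy at B3LYP-D3(BJ)/def2-SVP in the gas phase is 8.8 kcal/mol above the minimum at the reactant end of the path, with C9-N6 at 1.86 Å (bond order 0.59), C5-N3 at 1.73 Å (0.69).

Where does the transition state lie? The transition state lies at 28% of the stretch of the path in which the bonds change. How high is it? The climb to it comes out as a 9.1 kcal/mol barrier in electronic energy above the minimum at the reactant end of the path at B3LYP-D3(BJ)/def2-SVP in the gas phase. Beside it stands a 12.3 kcal/mol barrier in electronic energy above the minimum at the reactant end of the path at ωB97M-V/def2-TZVP//B3LYP-D3(BJ)/def2-SVP in the gas phase.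

Now you can go back to the forecast, one question at a time. On the height, the blind forecast of 30.0 kcal/mol for the barrier in electronic energy above the minimum at the reactant end of the path at B3LYP-D3(BJ)/def2-SVP in the gas phase came out 20.9 kcal/mol too high. Its place on the path: the blind forecast that the transition state would be early holds: judged by how far the bond changes have come, the transition state is early. The forecast that the path would run in one stage holds: along the path the bonds change in one stage. And do the two breaking bonds go one after the other? The forecast that C9-N6 would change before C5-N3 along the path has the numbers leaning in its favour: they put C9-N6 ahead, though not by enough on every measure for a firm call.

Walk on along the path, and watch the same two bonds and the energy once more. At 52% of the stretch of the path in which the bonds change the electronic energy at B3LYP-D3(BJ)/def2-SVP in the gas phase is 1.1 kcal/mol above the minimum at the reactant end of the path, with C9-N6 at 2.12 Å (bond order 0.24), C5-N3 at 2.04 Å (0.29). At 52% of that stretch the path is not yet at its end: the energy there lies 32.2 kcal/mol above the minimum at the product end of the path. The step has a reaction energy of -31.1 kcal/mol in electronic energy between the minima at the two ends of the path at B3LYP-D3(BJ)/def2-SVP in the gas phase.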